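We start at the reactant end, with the two molecules still drawn as separate species. On the left of the board is `C[C:1]#[N+:4][O-:9]`: a methyl group on C1, a triple bond from C1 to N4, and O9 on the end carrying the formal negative charge against the positive one on N4. On the right is `O=C/[CH:5]=[CH:7]/c1ccco1`: an aldehyde group on C5, a double bond from C5 to C7, and a furyl ring on C7. The product is `C[C:1]1=[N:4][O:9][C@H:7](c2ccco2)[C@H:5]1C=O`, a five-membered ring in which the aldehyde group and the furyl ring stand on neighbouring carbons.

Let us read off what has to happen. C1-C5 forms and O9-C7 forms. C1-N4 drops to a double bond and C5-C7 drops to a single bond. At the saddle point the reacting atoms C1, N4, O9, C7 and C5 make up a ring of five atoms, and the aldehyde's carbonyl group there is s-trans to the reacting C5-C7 double bond.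

That leaves us with things the drawing cannot tell us. How high is the climb? Where along the path does the transition state lie? And do the two new bonds close together, or one after the other?

We need two conventions on the board as we walk. For the energies, what follows is electronic energy at B3LYP-D3(BJ)/def2-SVP in the gas phase wherever nothing else is named, with each barrier counted from the complex of the two partners. For the bonds, the bond orders are of Wiberg's kind, in the IAO basis and the charges are IAO charges.

Now we walk from left to right, and at each stop we look at the two gaps that have to close, carbon to carbon and oxygen to carbon. Near the start of the stretch the computed path has this: 3% into the stretch of the path in which the bonds change, the electronic energy at B3LYP-D3(BJ)/def2-SVP in the gas phase stands at 7.5 kcal/mol above the complex of the two partners; C1-C5 is 2.54 Å long (bond order 0.06), O9-C7 is 2.55 Å long (0.06).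

The next thing to find is the top. In the calculation, the transition state comes at 35% of the stretch of the path in which the bonds change. The climb to it comes out as a 14.8 kcal/mol barrier in electronic energy above the complex of the two partners at B3LYP-D3(BJ)/def2-SVP in the gas phase. On the same geometries, a second functional yields a 16.8 kcal/mol barrier in electronic energy above the complex of the two partners at ωB97M-V/def2-TZVP//B3LYP-D3(BJ)/def2-SVP in the gas phase.

Beyond the top we keep our eyes on the same two distances and their bond orders, and ask where each stands once the energy has passed the level of the complex. On the product side, 77% into the stretch of the path in which the bonds change, the electronic energy at B3LYP-D3(BJ)/def2-SVP in the gas phase stands at 4.1 kcal/mol below the complex of the two partners; C1-C5 is 1.61 Å long (bond order 0.87), O9-C7 is 1.93 Å long (0.59).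

What remains is the question of sequence for the two new bonds. Followed over the whole stretch, along the path O9-C7 lags behind C1-C5.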